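Let us look at the left side of `N#C[C:5]1=[C:7](c2ccc(F)cc2)[C@@H:8]2O[C@H:3]1[CH:2]=[CH:4]2>>N#C[C:5]#[C:7]c1ccc(F)cc1.o1[cH:8][cH:4][cH:2][cH:3]1`: a cyano group sits on C5 and a fluorophenyl group sits on C7. C5 and C7 share a double bond. C7 is bonded to C8, and C5 is bonded to C3. C3 and C8 each carry one hydrogen, and one oxygen bridges them. A second double bond joins C2 and C4, with C2 on C3 and C4 on C8.

As drawn, from left to right, this step is a retro-Diels-Alder loss of an alkyne from a 7-oxanorbornadiene to a furan.

Reading across the arrow, C8-C7 and C3-C5 break. C5-C7 rises to a triple bond, and the cyano and fluorophenyl groups stay on its two carbons. C8-C4 and C2-C3 rise to double bonds, and C4-C2 drops to a single bond, so the oxygen and those four carbons make up the furan ring.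

What would a forecaster make of this from the structures alone? The forecaster reasoned that regaining the furan ring would favour loss of the alkyne. It reasoned that freeing the rigid bicyclic frame would favour it too. It argued that trading two sigma bonds for two extra pi bonds would cost energy. The forecaster judged furan a poor diene, and it expected the step to be endothermic on balance. For the barrier, the forecaster expected a height typical of furan adducts that reverse on heating. It thought the cyano group would help somewhat. It reasoned that the barrier must lie somewhat above the reaction energy.

Now we need a common footing. The level is ωB97M-V/def2-TZVP//B3LYP-D3(BJ)/def2-SVP in the gas phase and the energies are given in electronic energy, unless something else is named; a barrier is counted from the reactant at its lowest located minimum. The saddle point stands at a barrier of 40.0 kcal/mol in electronic energy above the reactant at its lowest located minimum at ωB97M-V/def2-TZVP//B3LYP-D3(BJ)/def2-SVP in the gas phase. The blind forecast of 30.0 kcal/mol for the barrier in electronic energy above the reactant at its lowest located minimum at ωB97M-V/def2-TZVP//B3LYP-D3(BJ)/def2-SVP in the gas phase lies 10.0 kcal/mol under the calculated value.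

That is the bare figure, and we can now dress it term by term. Zero-point energy is the vibrational energy that a molecule keeps even at absolute zero. With that term included we write a barrier of 37.6 kcal/mol in electronic energy with zero-point energy above the reactant at its lowest located minimum at ωB97M-V/def2-TZVP//B3LYP-D3(BJ)/def2-SVP in the gas phase. Going on, we have a barrier of 38.2 kcal/mol in enthalpy above the reactant at its lowest located minimum at ωB97M-V/def2-TZVP//B3LYP-D3(BJ)/def2-SVP in the gas phase. The next entry on our board is a barrier of 36.7 kcal/mol in free energy (harmonic, 1 atm) above the reactant at its lowest located minimum at ωB97M-V/def2-TZVP//B3LYP-D3(BJ)/def2-SVP in the gas phase. A different treatment of the soft vibrations brings us to a barrier of 37.0 kcal/mol in free energy (low modes after Grimme, 1 atm) above the reactant at its lowest located minimum at ωB97M-V/def2-TZVP//B3LYP-D3(BJ)/def2-SVP in the gas phase. Next is the standard state, where we write a barrier of 36.7 kcal/mol in free energy (harmonic, 1 M) above the reactant at its lowest located minimum at ωB97M-V/def2-TZVP//B3LYP-D3(BJ)/def2-SVP in the gas phase. Applying the same switch to the other treatment, we reach a barrier of 37.0 kcal/mol in free energy (low modes after Grimme, 1 M) above the reactant at its lowest located minimum at ωB97M-V/def2-TZVP//B3LYP-D3(BJ)/def2-SVP in the gas phase.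

Where does the count begin? The path has a zero of its own, and from there we read a barrier of 39.9 kcal/mol in electronic energy above the minimum at the reactant end of the path at ωB97M-V/def2-TZVP//B3LYP-D3(BJ)/def2-SVP in the gas phase.

Now we turn to where the step leads. We note a reaction energy of 8.2 kcal/mol in electronic energy between the minima at the two ends of the path at B3LYP-D3(BJ)/def2-SVP in the gas phase. We write a reaction energy of 13.7 kcal/mol in electronic energy between the minima at the two ends of the path at ωB97M-V/def2-TZVP//B3LYP-D3(BJ)/def2-SVP in the gas phase. We also have a reaction energy of 17.7 kcal/mol in electronic energy between the separate, relaxed molecules of the two sides at ωB97M-V/def2-TZVP//B3LYP-D3(BJ)/def2-SVP in the gas phase. On the balance of the whole step, the blind forecast of 9.0 kcal/mol for the reaction energy in electronic energy between the separate, relaxed molecules of the two sides at ωB97M-V/def2-TZVP//B3LYP-D3(BJ)/def2-SVP in the gas phase lies 8.7 kcal/mol under the calculated value.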